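`[CH:7]#[N+:2][NH-:3].C=CC[CH:5]=[CH2:4]`

Reading the drawing: C7 carries one hydrogen and N3 carries one hydrogen, and each is bound to N2 as its only neighbour among the heavy atoms. C4 is a bare methylene end, while C5 carries one hydrogen and the allyl group. The reaction as drawn: `[CH:7]#[N+:2][NH-:3].C=CC[CH:5]=[CH2:4]>>C=CC[C@@H:5]1[CH:7]=[N:2][NH:3][CH2:4]1`.

As drawn, from left to right, this step is a 1,3-dipolar cycloaddition of a nitrile imine to an alkene.

In `[CH:7]#[N+:2][NH-:3]` the chain runs C7, N2, N3. C7 and N2 are joined by a triple bond, N2 holds the formal positive charge and N3 the formal negative one, and hydrogen is the sole substituent at both ends of the chain. The partner `C=CC[CH:5]=[CH2:4]` is penta-1,4-diene, its two carbon-carbon double bonds kept apart by one methylene group. The two are alike as drawn, and the step as drawn uses the one made of C5 and C4. The other takes no part in the bond changes.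

Two bonds form: C7-C5 forms and N3-C4 forms. The carbon end of the three-atom chain thus joins the alkene carbon that bears the allyl group, and the nitrogen end joins the methylene end. C7-N2 drops to a double bond and C5-C4 drops to a single bond. No hydrogen changes place. At the saddle point the reacting atoms C7, N2, N3, C4 and C5 form a ring of five atoms.

The product `C=CC[C@@H:5]1[CH:7]=[N:2][NH:3][CH2:4]1` is neutral and holds a new five-membered ring, with an imine-type double bond at C7 and a hydrogen still on N3. C4 is now a ring methylene, and C5 is a stereocentre bearing hydrogen and the allyl group.

Electronic energies in the gas phase, barriers from the separated molecules; both levels on geometries from B3LYP-D3(BJ)/def2-SVP. From B3LYP/def2-SVP to B3LYP-D3(BJ)/def2-SVP this step's barrier goes from 11.0 kcal/mol to 5.7 kcal/mol: by -5.3 kcal/mol. Among the 173 steps of its class computed alike the median move is -6.6 kcal/mol; between -7.9 kcal/mol and -5.7 kcal/mol lie eight of ten: this step lies over the upper end of that span. What to allow for on a next step of this class computed alike: 1.3 kcal/mol around the barrier at B3LYP/def2-SVP with the class's median added, as in eight of ten or more of these steps. On this step itself 11.0 kcal/mol with the median added gives 4.4 kcal/mol, 1.3 kcal/mol from the 5.7 kcal/mol at B3LYP-D3(BJ)/def2-SVP: within that allowance; the allowance is the longer of the span's two sides, so a step beyond the span's nearer end can still lie within the allowance; without the median added the miss is 5.3 kcal/mol; this step is one of the 173 steps counted.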